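As drawn, a fluorine, an aldehyde group and a ring oxygen stand on or next to the reacting atoms: `F[C:6](=[CH2:3])[CH:5]=[O:9].C1CO[CH:2]=[CH:7]C1>>F[C:6]1=[CH:5][O:9][C@@H:2]2OCCC[C@@H:7]2[CH2:3]1`. As drawn, from left to right, this step is a hetero-Diels-Alder reaction of a heterodiene with an alkene. The heterodiene is `F[C:6](=[CH2:3])[CH:5]=[O:9]`, an unsaturated aldehyde with a chain of four reacting atoms: O9 is double-bonded to C5, C5 carries one hydrogen and is singly bonded to C6, and C6 is double-bonded to the methylene end C3. Fluorine sits on C6, an inner carbon of the chain, and is the only substituent on the chain other than hydrogen. The alkene is `C1CO[CH:2]=[CH:7]C1`, a six-membered cyclic enol ether. Its double bond joins C2 and C7, and each of these two carbons bears one hydrogen. C2 also carries the ring oxygen, while C7 carries one of the three ring methylene groups that link back to that oxygen. Two bonds form, both from an end of the heterodiene to an alkene carbon: C3-C7 forms, and O9-C2 forms. In the same step, C3-C6 drops to a single bond, C5-O9 drops to a single bond and C7-C2 drops to a single bond, while C6-C5 rises to a double bond. At the saddle point the reacting atoms form a ring of six atoms, and its shape is exo. The product, `F[C:6]1=[CH:5][O:9][C@@H:2]2OCCC[C@@H:7]2[CH2:3]1`, contains a new six-membered ring fused to the original ring along C7-C2. In it, C2 bears two oxygens, O9 and the original ring oxygen; C3 is a methylene link between C6 and C7; and C6 keeps its fluorine. On geometries from B3LYP-D3(BJ)/def2-SVP throughout: electronic energies in the gas phase, with barriers from the separated molecules. -6.8 kcal/mol: by so much this step's barrier moves from B3LYP/def2-SVP, 25.0 kcal/mol, to B3LYP-D3(BJ)/def2-SVP, 18.2 kcal/mol. In its class, 153 steps computed alike, the same change comes to -7.4 kcal/mol in the median and to between -8.5 kcal/mol and -6.5 kcal/mol in eight of ten: this step lies inside that span. What to allow for on a next step of this class computed alike: 1.1 kcal/mol around the barrier at B3LYP/def2-SVP with the class's median added, as in eight of ten or more of these steps. For this step too the sum came within the allowance: 17.6 kcal/mol, 0.6 kcal/mol from its barrier at B3LYP-D3(BJ)/def2-SVP; with nothing added the two barriers lie 6.8 kcal/mol apart; this step is itself among the 153 steps counted.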